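In `c1ccc([C:3]#[N+:9][CH2-:4])cc1.c1coc([C:8]#[CH:7])c1>>c1ccc([C:3]2=[N:9][CH2:4][CH:7]=[C:8]2c2ccco2)cc1`, a phenyl ring sits on C3 and a furan ring on C8. C3 is joined through N9, which bears the formal positive charge, to C4, a methylene end with the formal negative charge. C7, the terminal carbon of the triple bond, carries one hydrogen. Two new bonds are drawn, C3-C8 and C4-C7. The drawn product holds a five-membered cyclic imine. As drawn, from left to right, this step is a 1,3-dipolar cycloaddition of a nitrile ylide to an alkyne.

From these structures the forecaster reasoned that a polarized and carbanion-like dipole would need little distortion to reach the saddle point. It reasoned that the stiff triple bond would make the alkyne slightly less reactive than an alkene, but it still expected an easy step. The forecaster reasoned that two new sigma bonds would replace an alkyne pi bond and the pi system of the dipole. It also expected the imine to stay conjugated to the phenyl ring and the new ring double bond to stay conjugated to the furan ring. The reaction energy should therefore be strongly negative.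

For what follows, the level is ωB97M-V/def2-TZVP//B3LYP-D3(BJ)/def2-SVP in the gas phase and the energies are given in electronic energy, unless something else is named; a barrier is counted from the separated molecules. The calculation finds a barrier in electronic energy above the separated molecules at ωB97M-V/def2-TZVP//B3LYP-D3(BJ)/def2-SVP in the gas phase that comes to 5.5 kcal/mol. The blind forecast of 7.0 kcal/mol for the barrier in electronic energy above the separated molecules at ωB97M-V/def2-TZVP//B3LYP-D3(BJ)/def2-SVP in the gas phase was 1.5 kcal/mol too high, which counts as a hit.

Vibrations enter next. Zero-point energy brings a barrier in electronic energy with zero-point energy above the separated molecules at ωB97M-V/def2-TZVP//B3LYP-D3(BJ)/def2-SVP in the gas phase that comes to 6.2 kcal/mol. The enthalpy of activation is the difference in enthalpy between the saddle point and the starting molecules, that is, the electronic energy plus zero-point and thermal contributions. Its value here is a barrier in enthalpy above the separated molecules at ωB97M-V/def2-TZVP//B3LYP-D3(BJ)/def2-SVP in the gas phase that comes to 6.0 kcal/mol.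

Free energy comes next, with two choices in play: the treatment of low modes and the standard state. The harmonic treatment yields a barrier in free energy (harmonic, 1 atm) above the separated molecules at ωB97M-V/def2-TZVP//B3LYP-D3(BJ)/def2-SVP in the gas phase that comes to 18.6 kcal/mol. Low modes after Grimme give a barrier in free energy (low modes after Grimme, 1 atm) above the separated molecules at ωB97M-V/def2-TZVP//B3LYP-D3(BJ)/def2-SVP in the gas phase that comes to 19.7 kcal/mol. The other standard state gives a barrier in free energy (harmonic, 1 M) above the separated molecules at ωB97M-V/def2-TZVP//B3LYP-D3(BJ)/def2-SVP in the gas phase that comes to 16.7 kcal/mol. With both choices changed, the result is a barrier in free energy (low modes after Grimme, 1 M) above the separated molecules at ωB97M-V/def2-TZVP//B3LYP-D3(BJ)/def2-SVP in the gas phase that comes to 17.8 kcal/mol.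

The minimum at the reactant end of the path is a starting point of its own. From that complex the calculation has a barrier in electronic energy above the complex of the two partners at ωB97M-V/def2-TZVP//B3LYP-D3(BJ)/def2-SVP in the gas phase that comes to 11.1 kcal/mol. In harmonic free energy the same zero carries a barrier in free energy (harmonic, 1 M) above the complex of the two partners at ωB97M-V/def2-TZVP//B3LYP-D3(BJ)/def2-SVP in the gas phase that comes to 13.0 kcal/mol. Counted from the complex of the two partners the barrier in electronic energy at B3LYP-D3(BJ)/def2-SVP in the gas phase is 7.2 kcal/mol higher than counted from the separated molecules. The depth of the complex is no sharp number here: in a double-zeta basis close partners borrow each other's basis functions, and that lowers both the complex and the transition state by a few kcal/mol against the separated molecules.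

The step leads to the cyclic imine. The path ends with a -90.6 kcal/mol reaction energy in electronic energy between the minima at the two ends of the path at ωB97M-V/def2-TZVP//B3LYP-D3(BJ)/def2-SVP in the gas phase. The calculation also has a -84.6 kcal/mol reaction energy in electronic energy between the minima at the two ends of the path at B3LYP-D3(BJ)/def2-SVP in the gas phase. Next stands a -96.8 kcal/mol reaction energy in electronic energy between the separate, relaxed molecules of the two sides at ωB97M-V/def2-TZVP//B3LYP-D3(BJ)/def2-SVP in the gas phase. The blind forecast of -68.0 kcal/mol for the reaction energy in electronic energy between the separate, relaxed molecules of the two sides at ωB97M-V/def2-TZVP//B3LYP-D3(BJ)/def2-SVP in the gas phase was 28.8 kcal/mol too high.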